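`Cl[C:4]([CH:10]=[C:6]=[O:9])=[O:2].FC(F)(F)[C:8](C(F)(F)F)=[O:3]`

Notes to self on this step. C4 carries the chlorine and a double bond to O2, and its third neighbour is C10, the one carbon of the chain with a hydrogen on it. C10 is joined to C6, the central carbon of the ketene, and C6 has a double bond to O9. On the other partner, C8 carries two trifluoromethyl groups and a double bond to O3. As drawn: `Cl[C:4]([CH:10]=[C:6]=[O:9])=[O:2].FC(F)(F)[C:8](C(F)(F)F)=[O:3]>>FC(F)(F)[C:8]1(C(F)(F)F)[O:2][C:4](Cl)=[CH:10][C:6](=[O:9])[O:3]1`. The step drawn here, read from left to right, is a [4+2] cycloaddition of an alpha-oxoketene with a carbonyl compound to a 1,3-dioxin-4-one.

Two bonds form, O2-C8 and C6-O3. C4-C10 rises to a double bond, O2-C4 drops to a single bond, C10-C6 drops to a single bond and C8-O3 drops to a single bond. The chlorine stays on C4. The drawn product holds a six-membered ring.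

The forecaster reasoned that the two trifluoromethyl groups would make C8 strongly electrophilic and that O2 would reach it first. It thought that those groups would stabilize the negative charge building on O3. It reasoned that the conjugated chain from O2 to O9 would spread the positive charge left behind. The forecaster argued that O3 would be a poor nucleophile and that C6-O3 would close only once O2-C8 was largely established. It concluded that the path would run in two stages through one saddle. The forecaster reasoned that both partners would be highly reactive, and it guessed a figure for the barrier above their complex. It expected the transition state to be central.

Now the calculation. What follows is electronic energy at B3LYP-D3(BJ)/def2-SVP in the gas phase wherever nothing else is named, with each barrier counted from the complex of the two partners. The charges are IAO charges and the bond orders are of Wiberg's kind, in the IAO basis. The pairs to watch are O2 with C8 and C6 with O3. 2% into the stretch of the path in which the bonds change, the electronic energy at B3LYP-D3(BJ)/def2-SVP in the gas phase stands at 3.2 kcal/mol above the complex of the two partners; O2-C8 is 2.28 Å long (bond order 0.09), C6-O3 is 2.50 Å long (0.04).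

How high is the pass? The calculation gives a 10.6 kcal/mol barrier in electronic energy above the complex of the two partners at ωB97M-V/def2-TZVP//B3LYP-D3(BJ)/def2-SVP in the gas phase. Beside it stands a 7.8 kcal/mol barrier in electronic energy above the complex of the two partners at B3LYP-D3(BJ)/def2-SVP in the gas phase. The blind forecast of 10.0 kcal/mol for the barrier in electronic energy above the complex of the two partners at B3LYP-D3(BJ)/def2-SVP in the gas phase lies 2.2 kcal/mol over the calculated value.

Do O2-C8 and C6-O3 change together or one after the other? The blind forecast that O2-C8 would change before C6-O3 along the path has the numbers leaning its way: they put O2-C8 ahead, though not by enough on every measure for a firm call. The forecast that the path would run in two stages does not hold: along the path the bonds change in one stage.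

Where does the transition state lie? The transition state comes at 55% of the stretch of the path in which the bonds change. The blind forecast that the transition state would be central does not hold: judged by how far the bond changes have come at the transition state, 33% on average (under 40% early, over 60% late), the transition state is early; the per cent of the stretch says where it lies on the way, which is another measure. Look at O2-C8 and C6-O3 at that point: 55% into the stretch of the path in which the bonds change, the electronic energy at B3LYP-D3(BJ)/def2-SVP in the gas phase stands at 7.8 kcal/mol above the complex of the two partners; O2-C8 is 1.90 Å long (bond order 0.35), C6-O3 is 1.98 Å long (0.27).

The point at 55% of that stretch is not the path's end: its energy stands 21.7 kcal/mol above the minimum at the product end of the path. Next comes a reaction energy of -13.9 kcal/mol in electronic energy between the minima at the two ends of the path at B3LYP-D3(BJ)/def2-SVP in the gas phase.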